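The forecaster thought first of a ring closure with a hydrogen carried along. In `[H]/N=C(/N[CH2:1]C)[C:3]#[N:7]` the cyano group sits on the amidine carbon, and the ethyl group hangs from the neighbouring nitrogen. In `C[C@H:1]1NC([NH-])=[C+:3][NH:7]1` a five-membered ring is drawn, with a formal positive charge on C3 and a formal negative charge on the exocyclic nitrogen. C1-N7 forms, N7-H1 forms, and C1-H1 breaks.

What would make this costly? The forecaster reasoned that C1 is a saturated carbon and, mistakenly, that its bond to hydrogen has nothing to help it break, when the lone pair of the adjacent nitrogen can in fact help. It pictured the hydrogen crossing between two atoms that would themselves be drawing together, in a tight arrangement of three centres. The forecaster judged the cyano nitrogen to be a poor nucleophile. The barrier should then be close to the cost of almost severing such a bond, and the forecaster expected only partial repayment from the new bonds.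

Where would the saddle point lie? The forecaster argued that separated charges without a solvent should be penalised, so the step should run uphill. It reasoned that the transition state should therefore look like the product. The bond from C1 to the hydrogen was expected to be stretched yet still partly intact, and the bond from N7 to the hydrogen was expected to be on its way to its final length.

How long are the changing bonds at the optimised saddle point? For the breaking bond the calculation finds C1-H1 at 1.10 Å at the reactant end of the path and then C1-H1 at 2.19 Å at the transition state. On this distance, the forecast of 1.45 Å for C1-H1 came out 0.74 Å too short.

The new bond to hydrogen comes next. The saddle point has N7-H1 at 1.01 Å, and the ring product has N7-H1 at 1.02 Å at the product end of the path. The blind forecast of 1.25 Å for N7-H1 at the transition state came out 0.24 Å too long.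

The ring-closing contact is still to be placed. The computed structure shows C1-N7 at 2.31 Å, against C1-N7 at 1.48 Å at the product end of the path.

How far has each bond come? Here the bond orders are of Wiberg's kind, in the IAO basis and the charges are IAO charges, at B3LYP-D3(BJ)/def2-SVP. In these terms C1-H1 has made 97% of its change in bond order at the transition state, and N7-H1 has made 95% of its change in bond order. For the ring bond, C1-N7 has made 38% of its change in bond order. The motion at the saddle point has a single imaginary frequency of 1081i cm-1, and C1-H1 makes up 96% of the stretching of the three forming and breaking bonds in the imaginary mode. As for the course of the whole step, the path runs in two stages through a single transition state, with no minimum between them. Regarding the place of the saddle point on the path, the blind forecast that the transition state would be late holds: the saddle point is late.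

How high is the climb? For the energies, barriers are counted from the minimum at the reactant end of the path; unless something else is named they are given in electronic energy, in the gas phase, at ωB97M-V/def2-TZVP//B3LYP-D3(BJ)/def2-SVP. Between reactant and ring product lies a reaction energy of 26.3 kcal/mol in electronic energy between the minima at the two ends of the path at ωB97M-V/def2-TZVP//B3LYP-D3(BJ)/def2-SVP in the gas phase. Across the functionals, keeping the structures of the saddle point and of the minima on both sides as B3LYP-D3(BJ)/def2-SVP gave them, the barrier in electronic energy above the minimum at the reactant end of the path in the gas phase is 80.6 kcal/mol at B3LYP-D3(BJ)/def2-SVP, 89.0 kcal/mol at M06-2X/def2-TZVP and 89.2 kcal/mol at ωB97M-V/def2-TZVP. Set against that last value, the blind forecast of 78.0 kcal/mol for the barrier in electronic energy above the minimum at the reactant end of the path at ωB97M-V/def2-TZVP//B3LYP-D3(BJ)/def2-SVP in the gas phase came out 11.2 kcal/mol too low.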